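Notes to self: in `C/C(c1cccnc1)=[C:1]1\[CH2:8][C:4](=O)[O:3]1>>CC(c1cccnc1)=[C:1]=[CH2:8].O=[C:4]=[O:3]`, C8-C4 and O3-C1 are the bonds to break, and C8-C1 and C4-O3 each rise to a double bond.

As drawn, from left to right, this step is a loss of carbon dioxide from a 4-alkylidene beta-lactone to an allene.

Start with the reactant. It has one four-membered ring, running C1, C8, C4, O3 and back to C1. C1 is the alkylidene carbon: it bears O3 and C8 in the ring, and outside the ring it has a double bond to a carbon carrying a methyl group and a pyridine ring, attached meta to the pyridine nitrogen. C8 is a methylene with two hydrogens, bonded to C1 and C4. C4 is the lactone carbonyl carbon, with a double bond to the unlabelled oxygen and a single bond to O3. O3 is the ring oxygen, bonded to C4 and C1.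

One reactant molecule gives two product molecules. New in the allene: C1 bears two double bonds, one to C8 and one to the carbon with the methyl and pyridine groups, and C8 is a terminal methylene. New in carbon dioxide: C4 bears two double bonds to oxygen, one of them to O3.

Measured from the reactant at its lowest located minimum, the two barriers share one level, B3LYP-D3(BJ)/def2-SVP in the gas phase, which also gave geometries and harmonic frequencies; in this class one molecule passes through the saddle point. No vibration is ever at rest; what all of them keep at absolute zero is the zero-point energy, and its change enters the barrier. A correction of -3.1 kcal/mol leads from this step's barrier of 48.7 kcal/mol in electronic energy to 45.6 kcal/mol with zero-point energy. 60 of this class's steps give a median correction of -3.0 kcal/mol; their middle four fifths span -3.3 kcal/mol to -2.7 kcal/mol; the step told here lies inside that range. Taking 3.0 kcal/mol off the electronic barrier of each of these steps gave the one with zero-point energy to within 0.3 kcal/mol in at least four cases in five: the margin to keep. Tried on this step: 48.7 kcal/mol with 3.0 kcal/mol taken off comes to 45.7 kcal/mol; the calculation gives 45.6 kcal/mol: 0.1 kcal/mol off, inside the margin.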